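Two bonds have to break in `O=[S:9]1(=O)[CH2:5][CH:2]=[CH:6][C:10](c2cccnc2)=[CH:4][CH2:3]1>>O=[S:9]=O.c1cncc(/[C:10](=[CH:6]/[CH:2]=[CH2:5])[CH:4]=[CH2:3])c1`: C5-S9 and C3-S9, the links from sulfur to the two methylene carbons of the ring. No new bond has to form between atoms that start apart. The ring as drawn has seven atoms, S9, C5, C2, C6, C10, C4 and C3, with the pyridine ring attached at C10. The six carbons stay joined as an open chain, and the double bonds change places. C5-C2, C6-C10 and C4-C3 each rise to a double bond, and C2-C6 and C10-C4 each drop to a single bond.

As drawn, from left to right, this step is a cheletropic loss of sulfur dioxide from a 2,7-dihydrothiepine 1,1-dioxide to a hexa-1,3,5-triene whose middle double bond is cis along the chain.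

Anyone planning to make this triene by losing sulfur dioxide has plain questions to ask. How high is the barrier? How much does that figure depend on the level used to get it? And what separates the two sides as relaxed molecules?

The saddle point and the minima on both sides were optimised at B3LYP-D3(BJ)/def2-SVP, and every other level here is a single point on those structures. Unless something else is named, an energy here is an electronic energy at B3LYP-D3(BJ)/def2-SVP in the gas phase, and a barrier is counted from the reactant at its lowest located minimum.

Start with what a change of level does to the figure. In the computed numbers, set against B3LYP-D3(BJ)/def2-SVP, M06-2X/6-31G(d)//B3LYP-D3(BJ)/def2-SVP raises the barrier, counted from the reactant at its lowest located minimum, by 12.1 kcal/mol, both in electronic energy in the gas phase. Now the other single-point level. Here the calculation has it that, set against B3LYP-D3(BJ)/def2-SVP, ωB97M-V/def2-TZVP//B3LYP-D3(BJ)/def2-SVP raises the barrier, counted from the reactant at its lowest located minimum, by 17.1 kcal/mol, both in electronic energy in the gas phase.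

With those shifts in hand, on to the barriers themselves. In the calculation, keeping the structures of the saddle point and of the minima on both sides as B3LYP-D3(BJ)/def2-SVP gave them, the barrier in electronic energy above the reactant at its lowest located minimum in the gas phase is 20.1 kcal/mol at B3LYP-D3(BJ)/def2-SVP, 32.2 kcal/mol at M06-2X/6-31G(d) and 37.2 kcal/mol at ωB97M-V/def2-TZVP.

The last question concerns the two sides apart, the ring on the left and the triene with sulfur dioxide on the right. For the level of the optimisation, the calculation has a 13.5 kcal/mol reaction energy in electronic energy between the separate, relaxed molecules of the two sides at B3LYP-D3(BJ)/def2-SVP in the gas phase. Next comes a 21.1 kcal/mol reaction energy in electronic energy between the separate, relaxed molecules of the two sides at M06-2X/6-31G(d)//B3LYP-D3(BJ)/def2-SVP in the gas phase. The remaining single point comes out as a 21.4 kcal/mol reaction energy in electronic energy between the separate, relaxed molecules of the two sides at ωB97M-V/def2-TZVP//B3LYP-D3(BJ)/def2-SVP in the gas phase.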